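`F[Si:3](F)(F)[CH2:6]/[CH:1]=[CH:8]/c1ccco1>>F[Si:3](F)(F)[C@@H:8](c1ccco1)[CH:1]=[CH2:6]`

`FC(F)(F)c1cccc(/[CH:8]=[CH:1]/[CH2:6][Si:3](F)(F)F)c1>>FC(F)(F)c1cccc([C@@H:8]([CH:1]=[CH2:6])[Si:3](F)(F)F)c1`

The two reactions shown share their class: either one, taken from left to right as drawn, is a 1,3-silyl shift of an allylsilane.

Both reactions share a chain of three carbons, C6, C1 and C8, and a silicon atom, Si3, that carries three fluorines. Each side of each reaction is a single molecule. On the left-hand side of the 2-furyl member, Si3 is bonded to the methylene carbon C6, a double bond joins C1 and C8, and C8 carries a furan ring through the ring carbon next to the ring oxygen. The left-hand side of the 3-(trifluoromethyl)phenyl member has the same chain with a benzene ring on C8, and a trifluoromethyl group stands in the meta position of that ring. On the right-hand side of each member, Si3 is bonded to C8, and C6 is the terminal methylene of a vinyl group whose inner carbon is C1. In both reactions the new bond Si3-C8 forms and Si3-C6 breaks. C6-C1 rises to a double bond, and C1-C8 drops to a single bond. The one group that is changed is the group on C8: 2-furyl in one member, 3-(trifluoromethyl)phenyl in the other. On both sides it sits directly on C8, an atom whose bonds change. On the left-hand side, C8 lies two carbons along the chain from C6, the carbon bonded to Si3. On the right-hand side, the group shares C8 with Si3.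

The four reaction energies are computed at B3LYP-D3(BJ)/def2-SVP for the gas phase; which member has the lower, that is the more negative, reaction energy is said only for differences above 1.0 kcal/mol; the same structures, optimised at B3LYP-D3(BJ)/def2-SVP, are used for both kinds of energy, and the harmonic frequencies come from that level; a reaction energy is, for both members, the difference between the reactant and the product, each at its lowest located minimum, left-hand side subtracted from right-hand side; each free energy is that of ideal gases at 1 atm and 298.15 K.

The reaction energies in electronic energy are 8.6 kcal/mol (the 2-furyl member) and 6.0 kcal/mol (the 3-(trifluoromethyl)phenyl member), so that the 3-(trifluoromethyl)phenyl member lies 2.6 kcal/mol lower.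

The 2-furyl member has a reaction energy of 8.7 kcal/mol in free energy, the 3-(trifluoromethyl)phenyl member one of 7.4 kcal/mol: the 3-(trifluoromethyl)phenyl member is lower in reaction energy by 1.3 kcal/mol.

The difference, the 3-(trifluoromethyl)phenyl member's reaction energy less the 2-furyl member's, is itself a reaction energy: that of a formal exchange, the 3-(trifluoromethyl)phenyl member's reaction run forwards and the 2-furyl member's run backwards.

On going from electronic energy to free energy the reaction energy of the 2-furyl member shifts by +0.1 kcal/mol, the one of the 3-(trifluoromethyl)phenyl member by +1.4 kcal/mol; the difference between the two changes by 1.3 kcal/mol, from -2.6 kcal/mol to -1.3 kcal/mol.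

The count for this class covers 241 pairs built from 183 reactions: 0.4 kcal/mol is the median size of a difference's change, 0.4 kcal/mol that of a reaction energy's shift; in eight pairs out of ten the change is 0.9 kcal/mol or less; ranking is possible in electronic energy for 133 pairs: in free energy the ranking comes out the same in 111, opposite in none, too close to call in 22; this pair was itself counted.

If a further pair from the class is to be judged, the difference in electronic energy serves as the estimate in free energy, to within 0.9 kcal/mol eight times out of ten; in 111 of the 133 ranked pairs the lower member stays the same; single reaction energies are shifted no more than differences in this class: 0.4 kcal/mol against 0.4 kcal/mol in the median; agreement between the two settings is counted; the accuracy of the harmonic treatment is a separate matter.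

This pair: a change of 1.3 kcal/mol in the difference, outside the 0.9 kcal/mol that covers eight pairs in ten; and the 3-(trifluoromethyl)phenyl member keeps the lower reaction energy from electronic energy to free energy.

How often such an estimate holds was counted on some computed cases of the class; for further cases it may hold less often.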